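Which groups sit on the reacting atoms? In the ketene `O=[C:4]=[CH:9]F`, C4 is the central carbon and carries the doubly bonded oxygen, while C9 at the other end carries a fluorine and a hydrogen. In the aldehyde `COC(=O)[CH:6]=[O:3]`, C6 is the aldehyde carbon and carries a hydrogen and the methyl ester group, and O3 is the aldehyde oxygen.

Which bonds must change on the way to `COC(=O)[C@H:6]1[O:3][C:4](=O)[C@@H:9]1F`? C9-C6 and C4-O3 are the new bonds. C9-C4 drops to a single bond, and C6-O3 drops to a single bond. The product has a four-membered ring, with the ester group and the fluorine on neighbouring ring carbons.

What should happen, judged from the structures alone? The forecaster reasoned that C4 would be strongly electrophilic and that O3 would be a weak nucleophile. It expected O3 to add to C4 first. The forecaster thought that C9-C6 would close later, as the fragments twist into the ring. It reasoned that the ester group would make C6 more willing to accept that bond, so that the second bond would form within the same descent and at no separate saddle. The forecaster concluded that the path would have one transition state but two stages. The forecaster argued that the barrier would be lower than for an unactivated aldehyde, because the carbonyl here should be electron-poor. The forecaster judged the transition state to be early, because the geometric change to the ring should come mainly after the saddle.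

Which conventions apply along the path? Barriers are counted from the complex of the two partners; unless something else is named they are given in electronic energy, in the gas phase, at B3LYP-D3(BJ)/def2-SVP. The bond orders are of Wiberg's kind, in the IAO basis and the charges are IAO charges.

What do the atoms look like near the reactant end? The distances to watch are those between C9 and C6 and between C4 and O3. At 3% of the stretch of the path in which the bonds change the electronic energy at B3LYP-D3(BJ)/def2-SVP in the gas phase is 8.6 kcal/mol above the complex of the two partners, with C9-C6 at 2.68 Å (bond order 0.06), C4-O3 at 2.37 Å (0.06).

Where on the path is the saddle, and what do the same two distances look like there? The transition state comes at 28% of the stretch of the path in which the bonds change. At 28% of the stretch of the path in which the bonds change the electronic energy at B3LYP-D3(BJ)/def2-SVP in the gas phase is 14.3 kcal/mol above the complex of the two partners, with C9-C6 at 2.37 Å (bond order 0.24), C4-O3 at 1.91 Å (0.33). The blind forecast that the transition state would be early holds: judged by how far the bond changes have come, the transition state is early.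

How high is that saddle? The calculation gives a 14.3 kcal/mol barrier in electronic energy above the complex of the two partners at B3LYP-D3(BJ)/def2-SVP in the gas phase. Beside it stands a 15.9 kcal/mol barrier in electronic energy above the complex of the two partners at ωB97M-V/def2-TZVP//B3LYP-D3(BJ)/def2-SVP in the gas phase. The blind forecast of 16.0 kcal/mol for the barrier in electronic energy above the complex of the two partners at B3LYP-D3(BJ)/def2-SVP in the gas phase came out 1.7 kcal/mol too high, which counts as a hit.

How many stages does the path pass through? The blind forecast that the path would run in two stages does not hold: the path has a single stage.

Do the two new bonds change together or one after the other? C4-O3 reaches half of its change at 37% of the stretch of the path in which the bonds change, and C9-C6 reaches half of its change at 45% of that stretch. The blind forecast that C4-O3 would change before C9-C6 along the path has the numbers leaning in its favour: they put C4-O3 ahead, though not by enough on every measure for a firm call.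

What stands at the product end of the path? The ring of the product is in place there. At 100% of the stretch of the path in which the bonds change the electronic energy at B3LYP-D3(BJ)/def2-SVP in the gas phase is 27.0 kcal/mol below the complex of the two partners, with C9-C6 at 1.58 Å (bond order 0.92), C4-O3 at 1.39 Å (0.97).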